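Which groups sit on or next to the reacting atoms of `O[CH:4]=[O:1].C[C:2](C)=[CH:3]N>>C[C:2]1(C)[O:1][CH:4](O)[CH:3]1N`? C4 bears a hydroxyl group and a hydrogen, C2 bears two methyl groups, and C3 bears an amino group and a hydrogen.

In this step, as in every member of its class, a carbon-carbon bond forms, a carbon-oxygen bond forms, a carbon-carbon double bond becomes a single bond and a carbon-oxygen double bond becomes a single bond; the members are steps that start from two molecules, all from a public data set and recomputed here. The sorting looks at the changing bonds and at which of them share an atom, at nothing beyond in the molecules; the members hold up to 10 non-hydrogen atoms.

What are the two molecules? Formic acid is `[O:1]=[CH:4]O`, and its carbonyl group is the double bond C4-O1. The enamine `C[C:2](C)=[CH:3]N` has its double bond between C2 and C3, with the nitrogen attached at C3, and C2 bears no hydrogen.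

Which bonds join the two molecules? C3-C4 forms between the alkene carbon that carries the nitrogen and the carbonyl carbon. C2-O1 forms between the alkene carbon that carries the methyl groups and the carbonyl oxygen.

What becomes of the two double bonds? C2-C3 drops to a single bond, and C4-O1 drops to a single bond.

What is new in the product? In `C[C:2]1(C)[O:1][CH:4](O)[CH:3]1N` a four-membered ring closes through C2, O1, C4 and C3. In that ring C2 bears the two methyl groups and O1, C3 the amino group, and C4 the hydroxyl group and O1.

In this class two molecules meet at the saddle point; its barriers here are measured from the separated molecules, at B3LYP-D3(BJ)/def2-SVP, gas phase, on that level's own geometries and harmonic frequencies.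

Zero-point energy is what a molecule's vibrations keep at absolute zero; a barrier takes in its change from starting point to saddle point.

The electronic barrier of this step, 53.3 kcal/mol, becomes 53.7 kcal/mol with zero-point energy: the correction amounts to +0.4 kcal/mol.

181 of this class's steps give a median correction of +1.0 kcal/mol; their middle four fifths span +0.1 kcal/mol to +2.0 kcal/mol; the step told here lies inside that range.

On a further step of the class add 1.0 kcal/mol to the electronic barrier and keep a margin of 1.0 kcal/mol: that held in at least four of five counted steps.

Applied here the rule yields 54.3 kcal/mol, the calculation 53.7 kcal/mol; that leaves 0.6 kcal/mol, which is inside the margin.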